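Which bonds have to be made and broken in `[BH3-:1][NH3+:5].C[C@@H](C1CCC1)[CH:7]=[O:8]>>[BH2:1][NH2:5].C[C@@H](C1CCC1)[CH2:7][OH:8]`?

H5-O8 and H1-C7 are the two new bonds to make, and H5-N5 and B1-H1 are the two to break. The step drawn here, read from left to right, is a transfer of two hydrogens from an amine borane to a carbonyl group.

Two molecules stand on the left. The amine borane `[BH3-:1][NH3+:5]` has B1 joined to N5, with three hydrogens on each of these atoms; among them are H1 on B1 and H5 on N5. As drawn, B1 bears a formal negative charge and N5 a formal positive one. The aldehyde `C[C@H]([CH:7]=[O:8])C1CCC1` has C7 double-bonded to O8, and C7 carries one hydrogen. The remaining bond of C7 leads to a stereogenic carbon that bears a methyl group and a cyclobutyl ring.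

Two molecules stand on the right as well. The aminoborane `[BH2:1][NH2:5]` comes from the amine borane: B1 and N5 each carry two hydrogens, and both formal charges are gone. Each of these atoms has gone from four bonds to three. The alcohol `C[C@H]([CH2:7][OH:8])C1CCC1` comes from the aldehyde. The former H5 sits on O8, which is now a hydroxyl group, and the former H1 sits on C7, which is now a methylene carbon with two hydrogens. C7-O8 drops to a single bond. H5 and H1 stand on neighbouring atoms in the amine borane and again on neighbouring atoms in the alcohol.

The class is one in which two molecules become two others; each reaction energy is the difference between the separate, relaxed molecules of the two sides: what the product side has, less what the reactant side has; the geometries, the harmonic frequencies and the energies all come from one level, B3LYP-D3(BJ)/def2-SVP in the gas phase; free energies are for ideal gases at 298.15 K, each species at 1 atm. A correction of +2.0 kcal/mol leads from this step's reaction energy of -21.4 kcal/mol in electronic energy to -19.4 kcal/mol in free energy. By itself the entropy term is +0.5 kcal/mol: no molecule is gained or lost, so little free motion is traded for vibration or back; the remaining +1.5 kcal/mol of the correction comes from zero-point energy and thermal enthalpy. Class aside, over 2,071 computed steps in which two molecules become two others, none larger than 23 non-hydrogen atoms, the correction has a median of +1.9 kcal/mol, and four in five lie between +0.1 kcal/mol and +3.7 kcal/mol; where no class is known, add 1.9 kcal/mol to the electronic reaction energy and keep a margin of 1.8 kcal/mol. A step run backwards has the opposite correction, though, so that estimate holds only for steps like those counted. For the 296 steps counted in this class alone the correction has a median of +2.2 kcal/mol and spans +1.1 kcal/mol to +2.9 kcal/mol in four cases of five; this step lies inside that range. To estimate the reaction energy in free energy of a further step of this class, add 2.2 kcal/mol to its electronic reaction energy and allow 1.1 kcal/mol, that range's farthest reach from its median; the margins told here describe the correction's spread, not the reaction energy's accuracy. Worked on this step, the rule by the count of molecules gives -19.5 kcal/mol; computed: -19.4 kcal/mol; 0.1 kcal/mol apart, inside the count's margin of 1.8 kcal/mol. Worked with the class's median, -21.4 kcal/mol plus 2.2 kcal/mol comes to -19.2 kcal/mol, 0.2 kcal/mol from the computed -19.4 kcal/mol, inside the class's margin of 1.1 kcal/mol; the nearer estimate is the coarser one.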